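`CC(C)[C@@H:6](C)[C:1](=O)[N:3]=[N+:7]=[N-:2]`

C6 carries a hydrogen, a methyl group and an isopropyl group, and its fourth bond runs to the carbonyl carbon C1. C1 bears the carbonyl oxygen and N3, and N3 opens an azide chain that runs through N7, with the formal plus charge, to N2, with the formal minus charge. The whole step is drawn as `CC(C)[C@@H:6](C)[C:1](=O)[N:3]=[N+:7]=[N-:2]>>CC(C)[C@@H:6](C)[N:3]=[C:1]=O.[N:7]#[N:2]`.

What has to change to get from the left side of the arrow to the right? On the right, C6 is bonded to N3, so C6-N3 forms and C6-C1 breaks. N3 is also parted from N7, so N3-N7 breaks, and N7 and N2 leave as a nitrogen molecule. That makes one new bond and two broken ones.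

What becomes of the bonds that survive? C1 stays bonded to its oxygen and to N3, and C1-N3 rises to a double bond, which gives the isocyanate on the right. N7-N2, drawn double in the azide, rises to a triple bond.

What happens at the stereocentre? C6 carries the same stereo mark on both sides, with N3 in the place that C1 held. Its hydrogen, methyl group and isopropyl group stay on it throughout.

How high is the saddle point that joins the two sides?

Each number in a solvent rests on single points at the gas-phase geometries, in electronic energy at B3LYP-D3(BJ)/def2-SVP, and is set against the gas phase; the barrier is counted from the minimum at the reactant end of the path; up to 0.5 kcal/mol counts as about the same. The calculation gives a barrier of 33.7 kcal/mol in the gas phase. This saddle point lies on the path from the azide on the left to the isocyanate and the nitrogen molecule on the right.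

Acetonitrile lowers the barrier by 1.4 kcal/mol in the conductor-like model and lowers it by 0.8 kcal/mol in SMD. Toluene lowers the barrier by 0.8 kcal/mol in the conductor-like model and lowers it by 0.3 kcal/mol in SMD: the second counts as about the same as in the gas phase. Of the two solvents in the conductor-like model, acetonitrile gives the lower barrier, by 0.6 kcal/mol.

The charges are IAO charges. The labelled atoms are, as drawn, the stereocentre C6, the carbonyl carbon C1 and the azide nitrogens N3, N7 and N2; at them C6-N3 forms, C6-C1 and N3-N7 break, C1-N3 rises to a double bond and N7-N2 rises to a triple bond. At the transition state the labelled atoms bear 0.42 e less charge, signs aside, than at the reactant end of the path. Take 100 steps computed alike whose labelled atoms bear over 0.10 e less charge, signs aside, at the transition state: acetonitrile in the conductor-like model lowers the barrier in 31 of them, leaves it about the same in 38 and raises it in 31; this step is among the 31 with the lower barrier; in SMD acetonitrile lowers this step's barrier. With the geometries unchanged, a better level, ωB97M-V/def2-TZVP, gives this step a gas-phase barrier of 25.8 kcal/mol.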